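Trust nothing yet but the drawing. The reaction as drawn is `Clc1cccc([N:6]=[N+:1]=[N-:7])c1.COC(=O)C[C:2]#[CH:5]>>COC(=O)C[c:2]1[n:7][n:1][n:6](-c2cccc(Cl)c2)[cH:5]1`. On the left, the azide `[N-:7]=[N+:1]=[N:6]c1cccc(Cl)c1` is a chain of three nitrogen atoms: N6 carries a phenyl ring with a chlorine atom meta to it, N1 in the middle carries the formal positive charge, and the terminal N7 carries the formal negative charge and no substituent at all. The alkyne `[CH:5]#[C:2]CC(=O)OC` has two reacting carbons: C5 is the terminal one and bears a hydrogen, and C2 bears a methylene group, which links it to a methyl ester group.

As drawn, from left to right, this step is a 1,3-dipolar cycloaddition of an azide to an alkyne.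

Read the right-hand side atom by atom and take no pairing for granted. Two bonds form, N6-C5 and N7-C2: the nitrogen with the ring goes onto the carbon with the hydrogen, and the unsubstituted nitrogen goes onto the carbon with the methylene group. N1 stays between N6 and N7. C5-C2 is drawn as a triple bond in the alkyne and as a ring bond in the product. The product holds a five-membered ring of three nitrogen atoms and two carbon atoms. In it the chlorophenyl ring stands on a nitrogen, and the ester group stands one methylene away from a carbon.

Now for what the drawing cannot say. Unless something else is named, an energy here is an electronic energy at B3LYP-D3(BJ)/def2-SVP in the gas phase and a barrier is counted from the complex of the two partners. Charges are IAO charges and bond orders are Wiberg bond orders in the IAO basis.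

What separates N6 from C5, and N7 from C2, near the start? At 2% of the stretch of the path in which the bonds change, the electronic energy at B3LYP-D3(BJ)/def2-SVP in the gas phase is 18.8 kcal/mol above the complex of the two partners, with N6-C5 at 2.46 Å (bond order 0.07), N7-C2 at 2.55 Å (0.07).

Where does the transition state lie? The transition state comes at 31% of the stretch of the path in which the bonds change.

And how high does it stand? The calculation gives a 24.2 kcal/mol barrier at B3LYP-D3(BJ)/def2-SVP in the gas phase, in electronic energy, above the complex of the two partners. Beside it stands a 26.8 kcal/mol barrier at ωB97M-V/def2-TZVP//B3LYP-D3(BJ)/def2-SVP in the gas phase, in electronic energy, above the complex of the two partners.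

How far have the two forming bonds come at that saddle point? The two forming bonds have made 22% of their change in bond order at the transition state, on average: by that measure (under 40% early, over 60% late) it is early; where it lies on the way, in per cent of the stretch, is another measure. The path has a single stage.

What has become of N6-C5 and N7-C2 once the path is past the transition state? At 76% of the stretch of the path in which the bonds change, the electronic energy at B3LYP-D3(BJ)/def2-SVP in the gas phase is 9.4 kcal/mol below the complex of the two partners, with N6-C5 at 1.76 Å (bond order 0.87), N7-C2 at 1.58 Å (1.00).

The path goes on beyond the point at 76% of that stretch: the energy there is still 53.0 kcal/mol above the minimum at the product end of the path. The step carries a -62.4 kcal/mol reaction energy at B3LYP-D3(BJ)/def2-SVP in the gas phase, in electronic energy, between the minima at the two ends of the path.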